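In `CC(=O)/[CH:5]=[N+:6](/C)[O-:9]`, C5 carries an acetyl group and one hydrogen and is doubly bonded to N6, which bears a methyl group and O9. In `C[C:8]#[C:3]c1cccnc1`, C3 carries a pyridine ring and C8 a methyl group, and a triple bond joins the two. The drawn product is `CC(=O)[C@H:5]1[N:6](C)[O:9][C:8](C)=[C:3]1c1cccnc1`. As drawn, from left to right, this step is a 1,3-dipolar cycloaddition of a nitrone to an alkyne. Two bonds form, C5-C3 and O9-C8, and a ring of five atoms closes. C5-N6 drops to a single bond. C3 and C8 share a double bond in the product.

The forecaster reasoned that the linear alkyne carbons must bend, and it expected a barrier above that of a nitrone adding to a simple terminal alkene. The forecaster expected a downhill reaction from trading a pi bond of the alkyne and the pi system of the nitrone for two new sigma bonds.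

Energies are given in electronic energy at ωB97M-V/def2-TZVP//B3LYP-D3(BJ)/def2-SVP in the gas phase and a barrier is counted from the separated molecules, unless something else is named. For this saddle point the calculation gives a 12.0 kcal/mol barrier in electronic energy above the separated molecules at ωB97M-V/def2-TZVP//B3LYP-D3(BJ)/def2-SVP in the gas phase. As to the height of the climb, the blind forecast of 18.0 kcal/mol for the barrier in electronic energy above the separated molecules at ωB97M-V/def2-TZVP//B3LYP-D3(BJ)/def2-SVP in the gas phase was 6.0 kcal/mol too high.

Zero-point energy is the vibrational energy that a molecule keeps even in its lowest vibrational level. Its inclusion brings a 12.8 kcal/mol barrier in electronic energy with zero-point energy above the separated molecules at ωB97M-V/def2-TZVP//B3LYP-D3(BJ)/def2-SVP in the gas phase. Enthalpy gives a 12.4 kcal/mol barrier in enthalpy above the separated molecules at ωB97M-V/def2-TZVP//B3LYP-D3(BJ)/def2-SVP in the gas phase. Free energy comes next, with a 27.1 kcal/mol barrier in free energy (harmonic, 1 atm) above the separated molecules at ωB97M-V/def2-TZVP//B3LYP-D3(BJ)/def2-SVP in the gas phase. The treatment of the low modes yields a 27.3 kcal/mol barrier in free energy (low modes after Grimme, 1 atm) above the separated molecules at ωB97M-V/def2-TZVP//B3LYP-D3(BJ)/def2-SVP in the gas phase. A change of standard state gives a 25.2 kcal/mol barrier in free energy (harmonic, 1 M) above the separated molecules at ωB97M-V/def2-TZVP//B3LYP-D3(BJ)/def2-SVP in the gas phase. With both choices made, the calculation arrives at a 25.4 kcal/mol barrier in free energy (low modes after Grimme, 1 M) above the separated molecules at ωB97M-V/def2-TZVP//B3LYP-D3(BJ)/def2-SVP in the gas phase.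

The structures now stay fixed while the method varies: keeping the structures of the saddle point and of the minima on both sides as B3LYP-D3(BJ)/def2-SVP gave them, the barrier in electronic energy above the separated molecules in the gas phase is 8.2 kcal/mol at B3LYP-D3(BJ)/def2-SVP, 18.3 kcal/mol at B3LYP/6-31G(d), 9.8 kcal/mol at M06-2X/6-31G(d), 7.1 kcal/mol at PBE0-D3(BJ)/def2-SVP and 12.0 kcal/mol at ωB97M-V/def2-TZVP. Measured from the geometry's own level, going from B3LYP-D3(BJ)/def2-SVP to B3LYP/6-31G(d)//B3LYP-D3(BJ)/def2-SVP, in electronic energy in the gas phase, raises the barrier, counted from the separated molecules, by 10.1 kcal/mol. Likewise, going from B3LYP-D3(BJ)/def2-SVP to M06-2X/6-31G(d)//B3LYP-D3(BJ)/def2-SVP, in electronic energy in the gas phase, raises the barrier, counted from the separated molecules, by 1.6 kcal/mol. The third comparison runs the other way: going from B3LYP-D3(BJ)/def2-SVP to PBE0-D3(BJ)/def2-SVP//B3LYP-D3(BJ)/def2-SVP, in electronic energy in the gas phase, lowers the barrier, counted from the separated molecules, by 1.1 kcal/mol.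

The path ends in a reaction energy that comes to -41.9 kcal/mol in electronic energy between the minima at the two ends of the path at ωB97M-V/def2-TZVP//B3LYP-D3(BJ)/def2-SVP in the gas phase. The geometry's level shows a reaction energy that comes to -36.7 kcal/mol in electronic energy between the minima at the two ends of the path at B3LYP-D3(BJ)/def2-SVP in the gas phase. The separate molecules give a reaction energy that comes to -50.2 kcal/mol in electronic energy between the separate, relaxed molecules of the two sides at ωB97M-V/def2-TZVP//B3LYP-D3(BJ)/def2-SVP in the gas phase. The blind forecast of -40.0 kcal/mol for the reaction energy in electronic energy between the separate, relaxed molecules of the two sides at ωB97M-V/def2-TZVP//B3LYP-D3(BJ)/def2-SVP in the gas phase was 10.2 kcal/mol too high.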